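In `O=[C:8]=[C:9](F)F.FC[C:6]#[CH:1]>>O=[C:8]1[C:9](F)(F)[C:6](CF)=[CH:1]1` two bonds have to be made, and the labels name them: C9-C6 forms and C8-C1 forms. No bond is drawn as breaking. C9-C8, the double bond of the ketene, drops to a single bond. C1-C6, drawn triple in the alkyne, stands double in the product.

The step drawn here, read from left to right, is a [2+2] cycloaddition of a ketene with an alkyne to a cyclobutenone. The ring in `O=[C:8]1[CH:1]=[C:6](CF)[C:9]1(F)F` has four members. In that ring C8 carries the oxygen and is joined to C1, the carbon with the hydrogen. C9 carries both fluorines and is joined to C6, the carbon with the fluoromethyl group.

So the drawing tells us what has to happen to the atoms. It leaves three matters open. How high is the climb to the saddle point? From which starting point is that climb counted? What becomes of the number when the method changes on the same structures?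

Take the height. One saddle point can be quoted as several numbers, all correct, and each number needs its convention. Here the level is ωB97M-V/def2-TZVP//B3LYP-D3(BJ)/def2-SVP in the gas phase, energies are told in electronic energy and a barrier is measured from the separated molecules, save where something else is named. The calculation gives this saddle point a 10.2 kcal/mol barrier above the separated molecules, in electronic energy at ωB97M-V/def2-TZVP//B3LYP-D3(BJ)/def2-SVP in the gas phase.

From where else can the count begin? Two partners offer two zeros: `O=C=C(F)F` and `C#CCF` as separated molecules, or the complex that they form on the way in. Counted from that complex, the same saddle point has a 13.8 kcal/mol barrier above the complex of the two partners, in electronic energy at ωB97M-V/def2-TZVP//B3LYP-D3(BJ)/def2-SVP in the gas phase. How far apart do the two zeros lie on the level of the geometries? Counted from the complex of the two partners the barrier in electronic energy at B3LYP-D3(BJ)/def2-SVP in the gas phase is 6.1 kcal/mol higher than counted from the separated molecules. Keep basis-set superposition in mind: with a double-zeta basis, partners that sit close use each other's basis functions, so the complex and the saddle point both come out a few kcal/mol too low relative to the separated molecules.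

Now keep the structures and change the method. What does each level make of the climb from the separated molecules? One set of structures, the saddle point and the minima on both sides as optimised at B3LYP-D3(BJ)/def2-SVP, gives a barrier in electronic energy above the separated molecules in the gas phase of 4.6 kcal/mol at B3LYP-D3(BJ)/def2-SVP, 7.1 kcal/mol at B3LYP-D3(BJ)/def2-TZVP, 6.5 kcal/mol at M06-2X/6-31G(d), 10.0 kcal/mol at M06-2X/def2-TZVP and 10.2 kcal/mol at ωB97M-V/def2-TZVP.

How far does each of these stand from the level that produced the geometries? For the larger basis with the same functional, with B3LYP-D3(BJ)/def2-SVP as the reference, B3LYP-D3(BJ)/def2-TZVP//B3LYP-D3(BJ)/def2-SVP gives a barrier, counted from the separated molecules, that is 2.5 kcal/mol higher, in electronic energy in the gas phase. Changing the functional and keeping a double-zeta basis, with B3LYP-D3(BJ)/def2-SVP as the reference, M06-2X/6-31G(d)//B3LYP-D3(BJ)/def2-SVP gives a barrier, counted from the separated molecules, that is 1.9 kcal/mol higher, in electronic energy in the gas phase. With the other functional in the triple-zeta basis, with B3LYP-D3(BJ)/def2-SVP as the reference, M06-2X/def2-TZVP//B3LYP-D3(BJ)/def2-SVP gives a barrier, counted from the separated molecules, that is 5.4 kcal/mol higher, in electronic energy in the gas phase.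

Where does the step lead, once C9-C6 and C8-C1 are both in place? The ring closure reaches a -66.9 kcal/mol reaction energy between the minima at the two ends of the path, in electronic energy at B3LYP-D3(BJ)/def2-SVP in the gas phase. The step has a -68.5 kcal/mol reaction energy between the minima at the two ends of the path, in electronic energy at ωB97M-V/def2-TZVP//B3LYP-D3(BJ)/def2-SVP in the gas phase.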